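`C[S@@+:1]([CH2-:7])[CH2:8][CH2:2]c1ccc(Br)cc1`

Which bonds change when the sulfonium ylide below gives its two products, and how large is the barrier of that step? Sulfur S1 carries the formal positive charge and three carbons: a methyl group, the methylene C7 with the formal negative charge, and the methylene C8. C8 is joined to C2, a benzylic methylene that bears H2, a second hydrogen and a phenyl ring with a bromine para to the chain. The step as drawn is `C[S@@+:1]([CH2-:7])[CH2:8][CH2:2]c1ccc(Br)cc1>>C[S:1][CH3:7].Brc1ccc([CH:2]=[CH2:8])cc1`. The step drawn here, read from left to right, is an alpha',beta elimination of a free sulfonium ylide over five centres, the ylide carbon taking the beta hydrogen, giving an alkene and a sulfide. Here C7 is the ylide carbon, C8 is the carbon of the chain bonded to S1, and C2 is the beta carbon that holds H2. The H2-C2 bond breaks and the new H2-C7 bond forms. In the same step, the C8-S1 bond breaks and C2-C8 rises to a double bond. Both formal charges are gone in the products. S1 is now a neutral sulfur between two methyl groups, one of them C7 with the former H2 on it, and this product is dimethyl sulfide. The other product is the bromostyrene, whose new vinyl group has C2 bearing the ring and one hydrogen, with C8 as its terminal methylene. Both barriers count from the reactant at its lowest located minimum, at B3LYP-D3(BJ)/def2-SVP, with geometries and harmonic frequencies of that level, as an ideal gas at 298.15 K and 1 atm; in this class one molecule passes through the saddle point. A Gibbs free energy of activation adds to the electronic barrier the changes in zero-point energy, thermal enthalpy and, times minus the temperature, entropy. This step's barrier goes from 9.5 kcal/mol in electronic energy to 7.8 kcal/mol in free energy: by -1.7 kcal/mol. Four in five corrections among 62 counted steps of this class fall between -2.4 kcal/mol and -1.3 kcal/mol; the median is -1.9 kcal/mol; the step told here lies inside that range. The electronic barrier of a further step, lowered by 1.9 kcal/mol, estimates the barrier in free energy; the margin, 0.6 kcal/mol, was enough for at least four in five counted steps. On this step the rule predicts 7.6 kcal/mol, the calculation finds 7.8 kcal/mol, 0.2 kcal/mol away, inside the margin. On the same geometries the more reliable ωB97M-V/def2-TZVP gives this step an electronic barrier of 17.1 kcal/mol.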